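The bonds to be made in `C[N-:2][N+:6]#[C:1]C(F)(F)F.CC(=O)[C:9](C)=[CH2:7]>>CC(=O)[C@:9]1(C)[N:2](C)[N:6]=[C:1](C(F)(F)F)[CH2:7]1` are C1-C7 and N2-C9. The step drawn here, read from left to right, is a 1,3-dipolar cycloaddition of a nitrile imine to an alkene. The nitrile imine `C[N-:2][N+:6]#[C:1]C(F)(F)F` offers a chain of three reacting atoms, C1, N6 and N2. C1 carries the trifluoromethyl group and is triply bonded to N6. N6 bears the formal positive charge and is singly bonded to N2, which bears the formal negative charge and a methyl group. The alkene `CC(=O)[C:9](C)=[CH2:7]` has its double bond between C7 and C9. C7 is a methylene end with two hydrogens, while C9 carries a methyl group and an acetyl group, the carbonyl carbon of which is bonded directly to C9. In the pairing drawn, the carbon end of the chain, C1, meets the methylene end C7, and the nitrogen end, N2, meets the substituted alkene carbon C9. Two bonds form, C1-C7 and N2-C9. Nothing leaves, and every atom of both reactants stands in the product. C1-N6 drops to a double bond, and C7-C9 drops to a single bond. The product `CC(=O)[C@:9]1(C)[N:2](C)[N:6]=[C:1](C(F)(F)F)[CH2:7]1` contains a new five-membered ring made up of C1, C7, C9, N2 and N6, and it carries neither of the formal charges. C1 keeps its trifluoromethyl group and now bears the ring methylene C7, and C9 is a quaternary centre, drawn with one configuration, bearing the methyl group, the acetyl group, N2 and C7.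

Barriers from the complex of the two partners, in electronic energy, in the gas phase, on geometries optimised at B3LYP-D3(BJ)/def2-SVP. The two molecules first bind to a complex that lies 8.2 kcal/mol below them at B3LYP-D3(BJ)/def2-SVP; the saddle point lies above that complex and 3.3 kcal/mol below the separated molecules: hence the barriers here count from the complex. One caution: in a basis of this size each partner borrows the other's basis functions once the two are close, which lowers the complex and the transition state by a few kcal/mol against the separated molecules (basis-set superposition). At B3LYP-D3(BJ)/def2-SVP this step's barrier is 4.9 kcal/mol, at B3LYP-D3(BJ)/def2-TZVP 6.5 kcal/mol: a move by +1.6 kcal/mol. That move has a median of +0.7 kcal/mol in its class (285 steps computed alike) and runs from +0.1 kcal/mol to +1.5 kcal/mol in eight of ten: this step lies over the upper end of that span. A next step of this class computed alike: its barrier at B3LYP-D3(BJ)/def2-SVP plus the class's median, give or take 0.8 kcal/mol, is what to expect at B3LYP-D3(BJ)/def2-TZVP: it held in eight of ten or more of these steps. On this step itself 4.9 kcal/mol with the median added gives 5.6 kcal/mol, 0.9 kcal/mol from the 6.5 kcal/mol at B3LYP-D3(BJ)/def2-TZVP: outside that allowance; with nothing added the two barriers lie 1.6 kcal/mol apart; this step is one of the 285 steps counted.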